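`Br[C:5]([CH:8]=[CH2:1])=[CH2:7].C[C:9](C1CC1)=[S:2]>>C[C@@:9]1(C2CC2)[CH2:1][CH:8]=[C:5](Br)[CH2:7][S:2]1`

`Br[C:5]([CH:8]=[CH2:1])=[CH2:7].COC[C:9](C)=[S:2]>>COC[C@:9]1(C)[CH2:1][CH:8]=[C:5](Br)[CH2:7][S:2]1`

Read from left to right, both reactions drawn here are of one class: each is a hetero-Diels-Alder reaction of a diene with a thiocarbonyl compound.

Both the cyclopropyl member and the methoxymethyl member start from the same diene, a chain of four carbons, C1, C8, C5 and C7, with double bonds at C1-C8 and C5-C7 and a bromine on C5. Its partner in each case is a thioketone, with a carbon-sulfur double bond at C9-S2 and a methyl group on C9. In both reactions two bonds form: C1-C9 joins one end of the diene to the thiocarbonyl carbon, and C7-S2 joins the other end to sulfur. C9-S2 drops to a single bond, C1-C8 drops to a single bond and C5-C7 drops to a single bond, while C8-C5 rises to a double bond. No atom leaves either molecule. The one change is the second group on C9, an atom that gains a bond: the cyclopropyl member has a three-membered carbon ring there, joined through one ring carbon, and the methoxymethyl member has a methylene carrying a methoxy group. Each product is a six-membered ring of sulfur and five carbons, in the order S2, C9, C1, C8, C5, C7, with the bromine still on C5 and C9 carrying the methyl and the changed group.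

Two barriers that lie 1.0 kcal/mol or less apart count as too close to call; the two barriers have the same kind of zero: the separated molecules; the geometries come from B3LYP-D3(BJ)/def2-SVP for both levels; the numbers compared are electronic energies in the gas phase. The members are compared by their exo transition states, and the endo ones are left out.

At B3LYP-D3(BJ)/def2-SVP the barrier is 9.4 kcal/mol for the cyclopropyl member and 5.4 kcal/mol for the methoxymethyl member: the methoxymethyl member has the lower barrier, by 4.0 kcal/mol.

For the cyclopropyl member the barrier at B3LYP-D3(BJ)/def2-TZVP is 12.9 kcal/mol, for the methoxymethyl member it is 9.1 kcal/mol; the methoxymethyl member's is the lower by 3.8 kcal/mol.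

The change from B3LYP-D3(BJ)/def2-SVP to B3LYP-D3(BJ)/def2-TZVP moves the cyclopropyl member's barrier by +3.5 kcal/mol and the methoxymethyl member's by +3.7 kcal/mol; the methoxymethyl member's barrier less the cyclopropyl member's makes a gap of -4.0 kcal/mol before the change and of -3.8 kcal/mol after, a move of 0.2 kcal/mol.

Among 80 counted pairs that 107 reactions of the class form, barriers move by 3.5 kcal/mol in the median, gaps by 0.2 kcal/mol, each taken without its sign; in eight of ten pairs the gap moves by 0.5 kcal/mol at most; taken over the 57 pairs whose gap is called at B3LYP-D3(BJ)/def2-SVP: the same order at B3LYP-D3(BJ)/def2-TZVP in 56, the other order in none, too close to call in 1; this pair is one of those counted.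

Turning to a further pair of the class, take the gap at B3LYP-D3(BJ)/def2-SVP as the estimate of the gap at B3LYP-D3(BJ)/def2-TZVP, usually to within 0.5 kcal/mol; a barrier by itself moves by 3.5 kcal/mol in the median, at least twice as far as a gap (0.2 kcal/mol); these numbers are on the change of level alone, not on how true either level is.

Here the gap moves by 0.2 kcal/mol, which is within the allowance of 0.5 kcal/mol; the methoxymethyl member has the lower barrier at B3LYP-D3(BJ)/def2-SVP and at B3LYP-D3(BJ)/def2-TZVP alike: the order holds.

How often such an estimate holds was counted on some computed cases of the class; for further cases it may hold less often.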